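When these two ketenes join, how high is the barrier, and where does that number start from?

Look first at what sits on the reacting atoms in `C[CH:4]=[C:6]=O.FC(F)(F)C=[C:5]=[O:1]>>C[C@@H:4]1[C:6](=O)[O:1]/[C:5]1=C/C(F)(F)F`. C4 carries a methyl group and a hydrogen, and it is double-bonded to C6, the carbon that holds the oxygen of the first ketene. C5 is double-bonded to O1, and its other neighbour is the carbon bearing the trifluoromethyl group. Reading across the arrow, C4-C5 forms and C6-O1 forms, while C4-C6 drops to a single bond and C5-O1 drops to a single bond. The product as drawn holds a four-membered ring.

The step drawn here, read from left to right, is a [2+2] cycloaddition of two ketenes to a 4-alkylidene beta-lactone (the diketene type).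

What would one expect from these structures alone? The forecaster reasoned that C4 would attack C5 as the nucleophilic end. It reasoned that the trifluoromethyl group would make C5 strongly electrophilic. The forecaster argued that such a matched pair would lower a charge-separated transition state below that of a symmetric ketene pairing. The forecaster expected the loss of ketene character and the new ester group to outweigh the cost of the small ring.

Now for numbers, and you need one convention before any energy: what follows is electronic energy at ωB97M-V/def2-TZVP on geometries from B3LYP-D3(BJ)/def2-SVP in the gas phase wherever nothing else is named, with each barrier counted from the separated molecules. The climb comes out as a barrier of 11.0 kcal/mol in electronic energy above the separated molecules at ωB97M-V/def2-TZVP//B3LYP-D3(BJ)/def2-SVP in the gas phase. The blind forecast of 22.0 kcal/mol for the barrier in electronic energy above the separated molecules at ωB97M-V/def2-TZVP//B3LYP-D3(BJ)/def2-SVP in the gas phase was 11.0 kcal/mol too high.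

That figure depends on its starting point. For two partners there is more than one place to start the count, and each choice is a correct zero for the same saddle point. The second count comes to a barrier of 14.8 kcal/mol in electronic energy above the complex of the two partners at ωB97M-V/def2-TZVP//B3LYP-D3(BJ)/def2-SVP in the gas phase. How far apart do the two zeros lie on the geometry's own level? Counted from the complex of the two partners the barrier in electronic energy at B3LYP-D3(BJ)/def2-SVP in the gas phase is 5.5 kcal/mol higher than counted from the separated molecules. One caution: in a basis of this size each partner borrows the other's basis functions once the two are close, which lowers the complex and the transition state by a few kcal/mol against the separated molecules (basis-set superposition).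

Next, keep the structures fixed and change only the method, which is the second thing a quoted barrier depends on. Here are the methods side by side: on the geometries optimised at B3LYP-D3(BJ)/def2-SVP, the saddle point's and those of the minima on both sides, the barrier in electronic energy above the separated molecules in the gas phase comes to 10.5 kcal/mol at B3LYP-D3(BJ)/def2-SVP, 9.5 kcal/mol at M06-2X/6-31G(d), 12.2 kcal/mol at M06-2X/def2-TZVP, 9.2 kcal/mol at PBE0-D3(BJ)/def2-TZVP and 11.0 kcal/mol at ωB97M-V/def2-TZVP. Now take the comparisons one pair at a time. The first pair: in electronic energy in the gas phase, the change from B3LYP-D3(BJ)/def2-SVP to M06-2X/def2-TZVP//B3LYP-D3(BJ)/def2-SVP raises the barrier, counted from the separated molecules, by 1.7 kcal/mol. A second pair runs the other way: in electronic energy in the gas phase, the change from B3LYP-D3(BJ)/def2-SVP to PBE0-D3(BJ)/def2-TZVP//B3LYP-D3(BJ)/def2-SVP lowers the barrier, counted from the separated molecules, by 1.2 kcal/mol. And the third pair: in electronic energy in the gas phase, the change from B3LYP-D3(BJ)/def2-SVP to M06-2X/6-31G(d)//B3LYP-D3(BJ)/def2-SVP moves the barrier, counted from the separated molecules, by 0.9 kcal/mol, which counts as about the same.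

Where does the step lead? The calculation gives a reaction energy of -28.3 kcal/mol in electronic energy between the minima at the two ends of the path at ωB97M-V/def2-TZVP//B3LYP-D3(BJ)/def2-SVP in the gas phase. The same span comes to a reaction energy of -26.6 kcal/mol in electronic energy between the minima at the two ends of the path at B3LYP-D3(BJ)/def2-SVP in the gas phase. The third figure for this end of the step is a reaction energy of -32.1 kcal/mol in electronic energy between the separate, relaxed molecules of the two sides at ωB97M-V/def2-TZVP//B3LYP-D3(BJ)/def2-SVP in the gas phase. The blind forecast of -27.0 kcal/mol for the reaction energy in electronic energy between the separate, relaxed molecules of the two sides at ωB97M-V/def2-TZVP//B3LYP-D3(BJ)/def2-SVP in the gas phase was 5.1 kcal/mol too high.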